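Read as drawn, the reactant `CS[C:4](=[S:1])[O:7][C:8]1(C#N)CC[CH2:5]1` has a ring made up of carbon atoms, and C8 and C5 are both members of it. C8 bears the cyano group and O7, while C5, next to it in the ring, bears H5. O7 links C8 to C4, and C4 carries a methylsulfanyl group and, by a double bond, S1. A walk from S1 through C4, O7, C8 and C5 ends at H5.

The step as drawn is `CS[C:4](=[S:1])[O:7][C:8]1(C#N)CC[CH2:5]1>>CS[C:4]([SH:1])=[O:7].N#C[C:8]1=[CH:5]CC1`. As drawn, from left to right, this step is a Chugaev elimination. In this step the H5-S1 bond forms, while H5-C5 and C8-O7 break. C5-C8 rises to a double bond in the ring of `N#CC1=CCC1`. In `CS[C:4](=[O:7])[SH:1]`, O7-C4 rises to a double bond and C4-S1 drops to a single bond. At the saddle point the reacting atoms form a ring of six atoms.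

The saddle point and the minima on both sides were optimised at B3LYP-D3(BJ)/def2-SVP, and each of the other levels named below is a single point on those structures. What height does the saddle point have above the reactant? What reaction energy belongs to the step? How far apart do these numbers lie from one level to the next?

Throughout, the level is B3LYP-D3(BJ)/def2-SVP in the gas phase, the energies are given in electronic energy and a barrier is counted from the reactant at its lowest located minimum, unless something else is named. The starting figure for this step is a barrier that comes to 32.9 kcal/mol in electronic energy above the reactant at its lowest located minimum at B3LYP-D3(BJ)/def2-SVP in the gas phase. The single point with the same functional and a second basis set yields a barrier that comes to 33.2 kcal/mol in electronic energy above the reactant at its lowest located minimum at B3LYP-D3(BJ)/6-31G(d)//B3LYP-D3(BJ)/def2-SVP in the gas phase. Two levels with a second functional remain. One of them assigns the saddle point a barrier that comes to 43.0 kcal/mol in electronic energy above the reactant at its lowest located minimum at M06-2X/6-311+G(d,p)//B3LYP-D3(BJ)/def2-SVP in the gas phase. The other assigns it a barrier that comes to 44.2 kcal/mol in electronic energy above the reactant at its lowest located minimum at M06-2X/def2-TZVP//B3LYP-D3(BJ)/def2-SVP in the gas phase.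

Now the reaction energies, in the same order of levels. The step carries a reaction energy that comes to 11.5 kcal/mol in electronic energy between the separate, relaxed molecules of the two sides at B3LYP-D3(BJ)/def2-SVP in the gas phase. The next entry is a reaction energy that comes to 14.0 kcal/mol in electronic energy between the separate, relaxed molecules of the two sides at B3LYP-D3(BJ)/6-31G(d)//B3LYP-D3(BJ)/def2-SVP in the gas phase. The pair with the second functional opens with a reaction energy that comes to 13.1 kcal/mol in electronic energy between the separate, relaxed molecules of the two sides at M06-2X/6-311+G(d,p)//B3LYP-D3(BJ)/def2-SVP in the gas phase. It closes with a reaction energy that comes to 11.9 kcal/mol in electronic energy between the separate, relaxed molecules of the two sides at M06-2X/def2-TZVP//B3LYP-D3(BJ)/def2-SVP in the gas phase.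

How large is the gap between each single-point barrier and the starting figure? For the level that keeps the functional, set against B3LYP-D3(BJ)/def2-SVP, B3LYP-D3(BJ)/6-31G(d)//B3LYP-D3(BJ)/def2-SVP moves the barrier, counted from the reactant at its lowest located minimum, by 0.3 kcal/mol: the two values count as about the same; both barriers are in electronic energy in the gas phase. The two remaining levels can be taken in the same order. For the one named first of that pair, set against B3LYP-D3(BJ)/def2-SVP, M06-2X/6-311+G(d,p)//B3LYP-D3(BJ)/def2-SVP raises the barrier, counted from the reactant at its lowest located minimum, by 10.1 kcal/mol; both barriers are in electronic energy in the gas phase. For its partner, set against B3LYP-D3(BJ)/def2-SVP, M06-2X/def2-TZVP//B3LYP-D3(BJ)/def2-SVP raises the barrier, counted from the reactant at its lowest located minimum, by 11.3 kcal/mol; both barriers are in electronic energy in the gas phase.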